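In `C[C:4](=[CH:2]/O)/[C:9](N)=[CH:7]\C>>C[C:4]1=[C:9](N)[CH:7](C)[CH:2]1O` the bonds to be made or rewritten are C2-C7, C9-C7, C9-C4 and C4-C2. In this step, as in every member of its class, a carbon-carbon bond forms, a carbon-carbon single bond becomes a double bond and two carbon-carbon double bonds become single bonds; the members are steps that start from one molecule, all from a public data set and recomputed here. Of a structure only the changing bonds, and which of them have an atom in common, decide on membership; 10 non-hydrogen atoms is the largest member's size.

The reactant is an open-chain diene with the four carbons C2, C4, C9 and C7 in a row: C4-C2 and C9-C7 are its two double bonds, and the single bond C9-C4 joins them. C2 carries one hydrogen and a hydroxyl group, and C4 carries a methyl group. C4-C2 is thereby the double bond of an enol. C9 carries an amino group, and C7 carries one hydrogen and a methyl group. C9-C7 is thereby the double bond of an enamine. The chain ends C2 and C7 stand three bonds apart in the reactant. C2-C7 forms as a new single bond between these ends. C4-C2 drops to a single bond, C9-C7 drops to a single bond, and C9-C4 rises to a double bond. The product is a cyclobutene, with a new ring of four carbons. In it C2 bears its hydroxyl group and C7 its methyl group on saturated ring carbons, and the ring double bond now bears the amino group.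

Both barriers are electronic energies in the gas phase, counted from the minimum at the reactant end of the path, on geometries from B3LYP-D3(BJ)/def2-SVP. At B3LYP-D3(BJ)/def2-SVP this step's barrier is 51.3 kcal/mol, at ωB97M-V/def2-TZVP 53.6 kcal/mol: a move by +2.3 kcal/mol. Among the 388 steps of its class computed alike the median move is +1.2 kcal/mol; between -0.1 kcal/mol and +2.5 kcal/mol lie eight of ten: this step lies inside that span. The class's median move, +1.2 kcal/mol, is smaller than the allowance, so it is the allowance that counts; the barrier at ωB97M-V/def2-TZVP of a next step computed alike is estimated by its barrier at B3LYP-D3(BJ)/def2-SVP with the class's median added, give or take 1.3 kcal/mol: in the class itself that held for eight of ten or more of the steps. Left as it stands, this step's 51.3 kcal/mol at B3LYP-D3(BJ)/def2-SVP lies 2.3 kcal/mol from its barrier at ωB97M-V/def2-TZVP; once the median is added the distance is 1.1 kcal/mol (the sum: 52.5 kcal/mol): within the allowance. The 388 steps counted include this step.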